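Start with the groups you can read off the drawing, `O[C@@H]1CN=[CH:4][O:5][CH2:8]1>>O[C@H](CN=[CH2:4])[CH:8]=[O:5]`: the reacting atoms C4 and C8 are both bonded to O5, and C8 is also bonded to the carbon that bears the hydroxy group. A class here gathers steps in which the same bonds change; in this step a carbon-hydrogen bond forms, a carbon-hydrogen bond breaks, a carbon-oxygen bond breaks and a carbon-oxygen single bond becomes a double bond; its fellow members are steps that start from one molecule, from two public data sets, recomputed here. In the steps of one class the same bonds change and the same ones share an atom; the members have at most 9 non-hydrogen atoms. What is the molecule on the left? It is a ring of six atoms, closed through O5, with a nitrogen, a methylene carbon and that hydroxy-bearing carbon on the way from C4 round to C8. C4 carries one hydrogen and a double bond to the nitrogen. C8 is a second methylene carbon, and H8 is one of its two hydrogens. Which bonds change? C8-H8 breaks and C4-H8 forms. O5-C4 breaks, and that opens the ring. C8-O5 rises to a double bond. At the saddle point, C4, O5, C8 and H8 form a ring of four atoms. And what is new on the right? You now have an open chain: C8 is an aldehyde carbon with one hydrogen and its double bond to O5, and C4 is a methylene end that bears the former H8. The two barriers told here count from the minimum at the reactant end of the path; in this class one molecule passes through the saddle point; all at B3LYP-D3(BJ)/def2-SVP in the gas phase, the geometries and harmonic frequencies too. The energy that vibrations keep at absolute zero, the zero-point energy, differs between starting point and saddle point: that difference is added to the electronic barrier. This step's barrier is 84.3 kcal/mol in electronic energy and 79.3 kcal/mol with zero-point energy: a correction of -5.0 kcal/mol. 63 steps counted for the class: a median correction of -4.3 kcal/mol, four in five between -5.5 kcal/mol and -3.4 kcal/mol; this step's correction lies inside that range. For a further step of the class: its electronic barrier less 4.3 kcal/mol, margin 1.2 kcal/mol: enough in at least four of five counted steps. Tried on this step: 84.3 kcal/mol with 4.3 kcal/mol taken off comes to 80.0 kcal/mol; the calculation gives 79.3 kcal/mol: 0.7 kcal/mol off, inside the margin.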